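Start with what you can see in `CC(=O)/[CH:3]=[N+:8](/C)[O-:6].C[C:9](C)=[CH:7][N+](=O)[O-]>>CC(=O)[C@H:3]1[N:8](C)[O:6][C:9](C)(C)[C@H:7]1[N+](=O)[O-]`. On the left, C3 carries an acetyl group and is double-bonded to N8, and N8 holds a methyl group and O6, with the positive charge on N8 and the negative charge on O6. In the partner, C7 carries a nitro group, and its double-bond neighbour C9 carries two methyl groups. What has to change? C3-C7 forms and O6-C9 forms, while C3-N8 drops to a single bond and C7-C9 drops to a single bond. The product holds a ring of five atoms: C3, N8, O6, C9 and C7.

The step drawn here, read from left to right, is a 1,3-dipolar cycloaddition of a nitrone to an alkene. The saddle point in front of you is exo, with the acetyl carbonyl group s-cis to the reacting C3-N8 double bond. How high is the barrier? And how many different numbers can stand for that one saddle point?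

Fix the convention: the level is ωB97M-V/def2-TZVP//B3LYP-D3(BJ)/def2-SVP in the gas phase, the energies are given in electronic energy and a barrier is counted from the separated molecules, unless something else is named. In the calculation the climb comes out as a 14.1 kcal/mol barrier above the separated molecules, in electronic energy at ωB97M-V/def2-TZVP//B3LYP-D3(BJ)/def2-SVP in the gas phase.

Now go through the kinds of energy. Zero-point energy is the vibrational energy that a molecule keeps even in its lowest state. Bring that term in and you reach a 15.3 kcal/mol barrier above the separated molecules, in electronic energy with zero-point energy at ωB97M-V/def2-TZVP//B3LYP-D3(BJ)/def2-SVP in the gas phase. What about enthalpy? The saddle point then has a 14.6 kcal/mol barrier above the separated molecules, in enthalpy at ωB97M-V/def2-TZVP//B3LYP-D3(BJ)/def2-SVP in the gas phase. Next comes free energy, and you read a 30.1 kcal/mol barrier above the separated molecules, in free energy (harmonic, 1 atm) at ωB97M-V/def2-TZVP//B3LYP-D3(BJ)/def2-SVP in the gas phase. Swap the treatment of the low modes and the calculation has a 29.9 kcal/mol barrier above the separated molecules, in free energy (low modes after Grimme, 1 atm) at ωB97M-V/def2-TZVP//B3LYP-D3(BJ)/def2-SVP in the gas phase. Now turn to the standard state, where the harmonic treatment gives a 28.2 kcal/mol barrier above the separated molecules, in free energy (harmonic, 1 M) at ωB97M-V/def2-TZVP//B3LYP-D3(BJ)/def2-SVP in the gas phase. With the low modes treated the other way, you arrive at a 28.0 kcal/mol barrier above the separated molecules, in free energy (low modes after Grimme, 1 M) at ωB97M-V/def2-TZVP//B3LYP-D3(BJ)/def2-SVP in the gas phase.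

Now keep the geometries and change the level. Keeping the structures of the saddle point and of the minima on both sides as B3LYP-D3(BJ)/def2-SVP gave them, the barrier in electronic energy above the separated molecules in the gas phase is 9.2 kcal/mol at B3LYP-D3(BJ)/def2-SVP, 21.1 kcal/mol at B3LYP/6-31G(d), 8.2 kcal/mol at PBE0-D3(BJ)/def2-SVP, 18.1 kcal/mol at ωB97X-D/def2-TZVP and 14.1 kcal/mol at ωB97M-V/def2-TZVP. What does that look like, counted from the level of the geometry? Going from B3LYP-D3(BJ)/def2-SVP to B3LYP/6-31G(d)//B3LYP-D3(BJ)/def2-SVP, in electronic energy in the gas phase, raises the barrier, counted from the separated molecules, by 11.9 kcal/mol. Likewise, going from B3LYP-D3(BJ)/def2-SVP to ωB97X-D/def2-TZVP//B3LYP-D3(BJ)/def2-SVP, in electronic energy in the gas phase, raises the barrier, counted from the separated molecules, by 8.9 kcal/mol.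

And a continuum solvent? Going from the gas phase to a conductor-like polarizable continuum model of acetonitrile at B3LYP-D3(BJ)/def2-SVP, in electronic energy, raises the barrier, counted from the separated molecules, by 1.1 kcal/mol. With the second model, going from the gas phase to the SMD (solvation model based on density) continuum model of acetonitrile at B3LYP-D3(BJ)/def2-SVP, in electronic energy, raises the barrier, counted from the separated molecules, by 1.2 kcal/mol. Turn to the other solvent: going from the gas phase to a conductor-like polarizable continuum model of toluene at B3LYP-D3(BJ)/def2-SVP, in electronic energy, moves the barrier, counted from the separated molecules, by 0.8 kcal/mol: the two values count as about the same. With its second model, going from the gas phase to the SMD (solvation model based on density) continuum model of toluene at B3LYP-D3(BJ)/def2-SVP, in electronic energy, raises the barrier, counted from the separated molecules, by 2.3 kcal/mol.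

Where does the step lead? The step has a -23.2 kcal/mol reaction energy between the minima at the two ends of the path, in electronic energy at ωB97M-V/def2-TZVP//B3LYP-D3(BJ)/def2-SVP in the gas phase. It has a -13.1 kcal/mol reaction energy between the minima at the two ends of the path, in electronic energy at B3LYP-D3(BJ)/def2-SVP in the gas phase.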